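Which bonds have to be made and broken in the step `C/[C:5](N)=[NH+:6]/[C-:1](C)O.[CH4:4]>>C[CH:5](N)[NH:6][C:1](C)(O)[CH3:4]`, and what barrier does the step carry?

The class of this step gathers steps that start from two molecules, drawn from a public data set and recomputed at one level, in each of which, as here, a carbon-carbon bond forms, a carbon-hydrogen bond forms, a carbon-hydrogen bond breaks and a carbon-nitrogen double bond becomes a single bond. The sorting looks at the changing bonds and at which of them share an atom, at nothing beyond in the molecules; the members hold up to 10 non-hydrogen atoms.

C1-C4 forms, C5-H4 forms and C4-H4 breaks. The molecule that holds C1 and C5 is `C/[C:5](N)=[NH+:6]/[C-:1](C)O`, an open chain with seven non-hydrogen atoms and no ring. N6 links these two carbons and carries one hydrogen and a formal positive charge. The drawing joins N6 to C5 by a double bond and to C1 by a single bond. C5 bears a methyl group and an amino group and has no hydrogen. C1 carries a formal negative charge and bears a methyl group and a hydroxyl group, and it has no hydrogen either. The two formal charges stand on neighbouring atoms, and the molecule as a whole is neutral. The other molecule is methane, `[CH4:4]`, in which C4 holds four hydrogens, one of them H4. Its carbon ends on C1 and its hydrogen ends on C5, the two atoms on either side of N6. The product `C[CH:5](N)[NH:6][C:1](C)(O)[CH3:4]` is one molecule with eight non-hydrogen atoms and no formal charges. In it, C4 is a methyl group on C1, which now bears two methyl groups, the hydroxyl group and N6. C5 now bears the former H4, and N6 has a single bond to each of its two carbons.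

In this class two molecules meet at the saddle point; its barriers here are measured from the separated molecules, at B3LYP-D3(BJ)/def2-SVP, on that level's own geometries and harmonic frequencies, each gas ideal at 1 atm, 298.15 K. From electronic to Gibbs free energy a barrier adds three changes: zero-point energy, thermal enthalpy, and entropy times minus the temperature. In electronic energy the barrier is 27.8 kcal/mol, in free energy 35.9 kcal/mol: this step's correction comes to +8.1 kcal/mol. At the saddle point the two partners travel and tumble as one body; the free motion that is lost shows in the entropy term, +9.7 kcal/mol by itself. Among 64 steps of this class the correction runs from +8.0 kcal/mol to +11.4 kcal/mol in four cases of five, with +9.7 kcal/mol as its median; the step told here lies inside that range. To estimate a further step of this class, add 9.7 kcal/mol to its electronic barrier and expect to be within 1.7 kcal/mol, as for at least four in five counted steps. Tried on this step: 27.8 kcal/mol and 9.7 kcal/mol add up to 37.5 kcal/mol; the calculation gives 35.9 kcal/mol: 1.6 kcal/mol off, inside the margin.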